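Start with the drawing: `C[C:7](=O)[O:6]/[CH:8]=[CH:2]\[C:1](C1OCCO1)=[O:3]>>C[C:7](=O)[O:3]/[C:1](C1OCCO1)=[CH:2]\[CH:8]=[O:6]`. On the left, the acetyl carbon C7 sits on the enol oxygen O6, and O6 sits on C8. C8 is double-bonded to C2, C2 is joined to the ketone carbon C1, and C1 carries O3 and a dioxolane ring.

What has to change? The bond O3-C7 forms and O6-C7 breaks. C1-C2 and C8-O6 each rise to a double bond, while O3-C1 and C2-C8 each drop to a single bond. As drawn, from left to right, this step is a 1,5-shift of an acyl group between the two oxygens of an enol ester of a 1,3-dicarbonyl compound.

How high should the climb be? The forecaster reasoned that the cis enol ester would bring O6 and O3 to one side, so that the acetyl carbon could swing across. It assumed that the dioxolane on C1 would slightly add to the cost of building the bond at O3. The forecaster argued that a carbonyl bond would have to be broken on the way, and it reasoned that this would weigh on the barrier.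

What of the balance between the two ends? The forecaster reasoned that a ketone carbonyl would be worth more than an aldehyde carbonyl. It thought that the conjugation would be similar on both sides. The more substituted alkene of the product should offset part of that cost. The forecaster concluded that the step would be slightly uphill.

Now the height itself. Barriers are counted from the reactant at its lowest located minimum; unless something else is named they are given in electronic energy, in the gas phase, at ωB97M-V/def2-TZVP//B3LYP-D3(BJ)/def2-SVP. The saddle point has a 17.6 kcal/mol barrier in electronic energy above the reactant at its lowest located minimum at ωB97M-V/def2-TZVP//B3LYP-D3(BJ)/def2-SVP in the gas phase. The blind forecast of 27.0 kcal/mol for the barrier in electronic energy above the reactant at its lowest located minimum at ωB97M-V/def2-TZVP//B3LYP-D3(BJ)/def2-SVP in the gas phase was 9.4 kcal/mol too high.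

How far does that height depend on the level of theory? Keeping the structures of the saddle point and of the minima on both sides as B3LYP-D3(BJ)/def2-SVP gave them, the barrier in electronic energy above the reactant at its lowest located minimum in the gas phase is 15.4 kcal/mol at B3LYP-D3(BJ)/def2-SVP, 16.5 kcal/mol at B3LYP/6-31G(d), 15.4 kcal/mol at B3LYP-D3(BJ)/6-31G(d), 20.0 kcal/mol at M06-2X/6-311+G(d,p) and 17.6 kcal/mol at ωB97M-V/def2-TZVP. Each alternative can be held against the level that supplied the geometries. First, set against B3LYP-D3(BJ)/def2-SVP, B3LYP/6-31G(d)//B3LYP-D3(BJ)/def2-SVP raises the barrier, counted from the reactant at its lowest located minimum, by 1.1 kcal/mol, both in electronic energy in the gas phase. Next, set against B3LYP-D3(BJ)/def2-SVP, B3LYP-D3(BJ)/6-31G(d)//B3LYP-D3(BJ)/def2-SVP moves the barrier, counted from the reactant at its lowest located minimum, by 0.0 kcal/mol, which counts as about the same, both in electronic energy in the gas phase. Then, set against B3LYP-D3(BJ)/def2-SVP, M06-2X/6-311+G(d,p)//B3LYP-D3(BJ)/def2-SVP raises the barrier, counted from the reactant at its lowest located minimum, by 4.5 kcal/mol, both in electronic energy in the gas phase.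

Where does the step lead? The path ends with a reaction energy of -1.3 kcal/mol in electronic energy between the minima at the two ends of the path at ωB97M-V/def2-TZVP//B3LYP-D3(BJ)/def2-SVP in the gas phase. The same path shows a reaction energy of -2.0 kcal/mol in electronic energy between the minima at the two ends of the path at B3LYP-D3(BJ)/def2-SVP in the gas phase. The step has a reaction energy of 0.7 kcal/mol in electronic energy between the separate, relaxed molecules of the two sides at ωB97M-V/def2-TZVP//B3LYP-D3(BJ)/def2-SVP in the gas phase. The blind forecast of 3.0 kcal/mol for the reaction energy in electronic energy between the separate, relaxed molecules of the two sides at ωB97M-V/def2-TZVP//B3LYP-D3(BJ)/def2-SVP in the gas phase was 2.3 kcal/mol too high.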